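Question: follow the reaction of `C=[N+]([O-])c1ccccc1` with `FC(F)(F)C#CC(F)(F)F` to `FC(F)(F)C1=C(C(F)(F)F)ON(c2ccccc2)C1` along its path from the reactant end to the product end.

The answer starts from the drawings, and the labelled reaction is `c1ccc([N+:2](=[CH2:7])[O-:3])cc1.FC(F)(F)[C:4]#[C:5]C(F)(F)F>>FC(F)(F)[C:4]1=[C:5](C(F)(F)F)[O:3][N:2](c2ccccc2)[CH2:7]1`. In `c1ccc([N+:2](=[CH2:7])[O-:3])cc1`, the nitrogen N2 carries a phenyl ring and a formal positive charge. It is joined by a single bond to the oxygen O3, which carries a formal negative charge, and by a double bond to the methylene carbon C7. The atoms C7, N2 and O3 thus make a chain of three, with the phenyl ring on its middle atom. C7 carries two hydrogens, and O3 carries none.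

In `FC(F)(F)[C:4]#[C:5]C(F)(F)F`, C4 and C5 are joined by a triple bond, and each of them carries a trifluoromethyl group. The two carbons are alike as drawn, so the same product is reached whichever of them meets C7.

The product, `FC(F)(F)[C:4]1=[C:5](C(F)(F)F)[O:3][N:2](c2ccccc2)[CH2:7]1`, has a five-membered ring, running C7, C4, C5, O3, N2. Two bonds form: C7-C4 and O3-C5. C7-N2 drops to a single bond, and C4-C5 goes from the triple bond as drawn to a double bond. The trifluoromethyl groups stay on C4 and C5, the phenyl ring stays on N2, and the formal charges are gone from the drawing.

Throughout, by bond order is meant the Wiberg bond order in the IAO basis. Three things are open. Where on the path does the transition state lie? How high is the climb to it? And do C7-C4 and O3-C5 change together or one after the other?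

Energies are given in electronic energy at B3LYP-D3(BJ)/def2-SVP in the gas phase, unless something else is named, and a barrier is counted from the complex of the two partners.

What there is to look at in the molecule is the distance from the methylene carbon C7 to C4 and the distance from the oxygen O3 to C5. In the calculation, 4% into the stretch of the path in which the bonds change, the electronic energy at B3LYP-D3(BJ)/def2-SVP in the gas phase stands at 1.8 kcal/mol above the complex of the two partners; C7-C4 is 2.73 Å long (bond order 0.07), O3-C5 is 2.43 Å long (0.09).

Next comes the top of the climb. Its place is plain from the path: the transition state comes at 41% of the stretch of the path in which the bonds change. The transition state lies at the top of a 4.4 kcal/mol barrier in electronic energy above the complex of the two partners at B3LYP-D3(BJ)/def2-SVP in the gas phase. Beside that figure comes a 6.5 kcal/mol barrier in electronic energy above the complex of the two partners at ωB97M-V/def2-TZVP//B3LYP-D3(BJ)/def2-SVP in the gas phase. Judged by how far the bond changes have come, the transition state is early. The path has a single stage.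

The pace of the two new bonds is the remaining open point. At the transition state, C7-C4 and O3-C5 are about equally far along. Taken bond by bond, C7-C4 is half changed at 58% of the stretch of the path in which the bonds change, and O3-C5 is half changed at 63% of that stretch.

What remains to look at is the product end of the stretch, and there the same two distances once again. On the computed path, 97% into the stretch of the path in which the bonds change, the electronic energy at B3LYP-D3(BJ)/def2-SVP in the gas phase stands at 33.8 kcal/mol below the complex of the two partners; C7-C4 is 1.58 Å long (bond order 0.94), O3-C5 is 1.44 Å long (0.99).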